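`N#C[C:9]1=[C:6](C#N)[C@@:3]2(c3ccccn3)[CH:1]=[CH:2][C@@H:11]1[CH2:8][CH2:5]2`

How high is the barrier for this step, and how much does that number depend on the level of theory?

Start with the groups. The bridgehead C3 carries a pyridyl ring and the bridgehead C11 carries a hydrogen, and next to them C6 and C9 each carry a cyano group, as the drawing shows: `N#C[C:9]1=[C:6](C#N)[C@@:3]2(c3ccccn3)[CH:1]=[CH:2][C@@H:11]1[CH2:8][CH2:5]2>>N#C[c:9]1[c:6](C#N)[c:3](-c2ccccn2)[cH:1][cH:2][cH:11]1.[CH2:8]=[CH2:5]`. Three bridges link C3 and C11: one through C6 and C9, one through C1 and C2, and one through C5 and C8. Two bonds break, C3-C5 and C11-C8, and C8-C5 rises to a double bond. The two methylene ends leave as the small alkene. The six carbons C1, C2, C3, C6, C9 and C11 stay in one ring, and that ring keeps both cyano groups and the pyridyl ring. The step drawn here, read from left to right, is a retro-Diels-Alder loss of an alkene from a bicyclooctadiene to an arene.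

The saddle point and the minima on both sides were optimised at B3LYP-D3(BJ)/def2-SVP, and every other level here is a single point on those structures. Two questions are open. How high does the saddle point lie above the reactant at the level of the optimisation? And how far does the number differ from level to level?

The level is B3LYP-D3(BJ)/def2-SVP in the gas phase and the energies are given in electronic energy, unless something else is named; a barrier is counted from the reactant at its lowest located minimum. The calculation gives the step a 27.6 kcal/mol barrier in electronic energy above the reactant at its lowest located minimum at B3LYP-D3(BJ)/def2-SVP in the gas phase. The next level, with the same basis set, yields a 28.7 kcal/mol barrier in electronic energy above the reactant at its lowest located minimum at B3LYP/def2-SVP//B3LYP-D3(BJ)/def2-SVP in the gas phase. A different functional and a different basis set come next, with a 33.0 kcal/mol barrier in electronic energy above the reactant at its lowest located minimum at M06-2X/6-31G(d)//B3LYP-D3(BJ)/def2-SVP in the gas phase. Of the last two levels, the first yields a 34.8 kcal/mol barrier in electronic energy above the reactant at its lowest located minimum at ωB97M-V/def2-TZVP//B3LYP-D3(BJ)/def2-SVP in the gas phase. The series closes with a 35.2 kcal/mol barrier in electronic energy above the reactant at its lowest located minimum at ωB97X-D/6-311+G(d,p)//B3LYP-D3(BJ)/def2-SVP in the gas phase.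

Now take the two sides of the equation, in the same order of levels. The step starts from a reaction energy of 0.2 kcal/mol in electronic energy between the separate, relaxed molecules of the two sides at B3LYP-D3(BJ)/def2-SVP in the gas phase. Next comes a reaction energy of -8.5 kcal/mol in electronic energy between the separate, relaxed molecules of the two sides at B3LYP/def2-SVP//B3LYP-D3(BJ)/def2-SVP in the gas phase. The third level yields a reaction energy of 5.2 kcal/mol in electronic energy between the separate, relaxed molecules of the two sides at M06-2X/6-31G(d)//B3LYP-D3(BJ)/def2-SVP in the gas phase. The fourth yields a reaction energy of 4.3 kcal/mol in electronic energy between the separate, relaxed molecules of the two sides at ωB97M-V/def2-TZVP//B3LYP-D3(BJ)/def2-SVP in the gas phase. The fifth yields a reaction energy of 4.4 kcal/mol in electronic energy between the separate, relaxed molecules of the two sides at ωB97X-D/6-311+G(d,p)//B3LYP-D3(BJ)/def2-SVP in the gas phase.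

What remains is the distance of each barrier from the one at the level of the optimisation, taken in the same order. For the third level, going from B3LYP-D3(BJ)/def2-SVP to M06-2X/6-31G(d)//B3LYP-D3(BJ)/def2-SVP, in electronic energy in the gas phase, raises the barrier, counted from the reactant at its lowest located minimum, by 5.4 kcal/mol. For the fourth, going from B3LYP-D3(BJ)/def2-SVP to ωB97M-V/def2-TZVP//B3LYP-D3(BJ)/def2-SVP, in electronic energy in the gas phase, raises the barrier, counted from the reactant at its lowest located minimum, by 7.2 kcal/mol. For the fifth, going from B3LYP-D3(BJ)/def2-SVP to ωB97X-D/6-311+G(d,p)//B3LYP-D3(BJ)/def2-SVP, in electronic energy in the gas phase, raises the barrier, counted from the reactant at its lowest located minimum, by 7.6 kcal/mol.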